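Two bonds have to break in `CCO[C:3]1=[CH:8][CH2:7][S:5](=O)(=O)[C:1]1(C)C>>CCO[C:3]([CH:8]=[CH2:7])=[C:1](C)C.O=[S:5]=O`: C7-S5 and C1-S5. The ring of five atoms, C1, C3, C8, C7 and S5, opens, and S5 leaves with its two oxygens. C7-C8 rises to a double bond, C3-C1 rises to a double bond, and C8-C3 drops to a single bond. As drawn, from left to right, this step is a cheletropic loss of sulfur dioxide from a 3-sulfolene to a diene.

What has to be known about this step? How high does the saddle point between the two sides stand, and how far does that number differ from level to level? The saddle point and the minima on both sides were optimised at B3LYP-D3(BJ)/def2-SVP, and every other level here is a single point on those same structures. The level is B3LYP-D3(BJ)/def2-SVP in the gas phase, the energies are given in electronic energy and a barrier is counted from the reactant at its lowest located minimum, unless something else is named.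

On those structures the calculation brings a barrier that comes to 21.7 kcal/mol above the reactant at its lowest located minimum, in electronic energy at B3LYP-D3(BJ)/def2-SVP in the gas phase. For the two ends of the path there is a 14.9 kcal/mol reaction energy between the separate, relaxed molecules of the two sides, in electronic energy at B3LYP-D3(BJ)/def2-SVP in the gas phase.

What part does the dispersion term play in that barrier? At B3LYP-D3(BJ)/def2-SVP, in electronic energy, the D3(BJ) dispersion term lowers the barrier, counted from the reactant at its lowest located minimum, by 1.6 kcal/mol. Take the term away and, on the same geometries, the calculation shows a barrier that comes to 23.3 kcal/mol above the reactant at its lowest located minimum, in electronic energy at B3LYP/def2-SVP//B3LYP-D3(BJ)/def2-SVP in the gas phase. The two ends of the path then stand at a 6.5 kcal/mol reaction energy between the separate, relaxed molecules of the two sides, in electronic energy at B3LYP/def2-SVP//B3LYP-D3(BJ)/def2-SVP in the gas phase.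

Next, what does the basis set alone do, with the dispersion term back in place? One other basis set yields a barrier that comes to 24.3 kcal/mol above the reactant at its lowest located minimum, in electronic energy at B3LYP-D3(BJ)/6-31G(d)//B3LYP-D3(BJ)/def2-SVP in the gas phase. Its two ends stand at a 17.0 kcal/mol reaction energy between the separate, relaxed molecules of the two sides, in electronic energy at B3LYP-D3(BJ)/6-31G(d)//B3LYP-D3(BJ)/def2-SVP in the gas phase. Set against B3LYP-D3(BJ)/def2-SVP, B3LYP-D3(BJ)/6-31G(d)//B3LYP-D3(BJ)/def2-SVP raises the barrier, counted from the reactant at its lowest located minimum, by 2.6 kcal/mol; both barriers are in electronic energy in the gas phase.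

A further basis set has to be tested in the same way. On the same geometries there stands a barrier that comes to 27.3 kcal/mol above the reactant at its lowest located minimum, in electronic energy at B3LYP-D3(BJ)/def2-TZVP//B3LYP-D3(BJ)/def2-SVP in the gas phase. Its two ends stand at a 17.4 kcal/mol reaction energy between the separate, relaxed molecules of the two sides, in electronic energy at B3LYP-D3(BJ)/def2-TZVP//B3LYP-D3(BJ)/def2-SVP in the gas phase. Set against B3LYP-D3(BJ)/def2-SVP, B3LYP-D3(BJ)/def2-TZVP//B3LYP-D3(BJ)/def2-SVP raises the barrier, counted from the reactant at its lowest located minimum, by 5.6 kcal/mol; both barriers are in electronic energy in the gas phase.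

One level remains, with another functional and the basis set just used. What does it make of the same saddle point? On those geometries comes a barrier that comes to 37.3 kcal/mol above the reactant at its lowest located minimum, in electronic energy at ωB97M-V/def2-TZVP//B3LYP-D3(BJ)/def2-SVP in the gas phase. For its two ends there is a 22.9 kcal/mol reaction energy between the separate, relaxed molecules of the two sides, in electronic energy at ωB97M-V/def2-TZVP//B3LYP-D3(BJ)/def2-SVP in the gas phase. Set against B3LYP-D3(BJ)/def2-SVP, ωB97M-V/def2-TZVP//B3LYP-D3(BJ)/def2-SVP raises the barrier, counted from the reactant at its lowest located minimum, by 15.6 kcal/mol; both barriers are in electronic energy in the gas phase.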